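In the reaction as drawn, `C[c:1]1[n:8][n:5][n:9](-c2ccc(F)cc2)[n:7]1>>C[C:1]#[N+:7][N-:9]c1ccc(F)cc1.[N:8]#[N:5]`, a methyl group sits on C1 and a fluorophenyl group, its fluorine para to the point of attachment, sits on N9. The step drawn here, read from left to right, is a loss of dinitrogen from a 2-substituted tetrazole to a nitrile imine. The reactant `C[c:1]1[n:8][n:5][n:9](-c2ccc(F)cc2)[n:7]1` is a five-membered ring of one carbon and four nitrogens. Round the ring the atoms run C1, N8, N5, N9, N7, and N7 is bonded back to C1. C1 has the ring nitrogens N8 and N7 as neighbours, besides the methyl carbon. N9 has N5 and N7 as ring neighbours, besides the fluorophenyl group. N8, N5 and N7 carry no substituent. Two ring bonds break: C1-N8 and N9-N5. These two bonds flank the pair N8 and N5, which departs as dinitrogen, `[N:8]#[N:5]`, with N5-N8 drawn as a triple bond. The other product, `C[C:1]#[N+:7][N-:9]c1ccc(F)cc1`, is an open chain that runs from the methyl carbon through C1, N7 and N9 to the fluorophenyl group. In it C1-N7 is drawn as a triple bond, N7 bears a formal positive charge, and N9 bears a formal negative charge. The two barriers are taken from the reactant at its lowest located minimum; one level serves throughout, B3LYP-D3(BJ)/def2-SVP, for geometries and harmonic frequencies too; free energies are for an ideal gas at 1 atm, 298.15 K; in this class one molecule passes through the saddle point. Zero-point energy, thermal enthalpy and entropy all change on the way up; the first two changes, and minus the temperature times the third, make the electronic barrier a free energy of activation. In free energy the barrier of this step reads 35.4 kcal/mol, in electronic energy 39.1 kcal/mol: they differ by the correction, -3.7 kcal/mol. One molecule keeps its translation and nearly all its rotation: the entropy term alone comes to -0.7 kcal/mol. Four in five of 274 counted steps of the class show a correction from -5.1 kcal/mol to -4.1 kcal/mol, median -4.7 kcal/mol; this step's correction lies over that range. The class's lesson for a further step: electronic barrier less 4.7 kcal/mol for the barrier in free energy; a margin of 0.6 kcal/mol covered at least four in five counted steps. Here: 39.1 kcal/mol less 4.7 kcal/mol leaves 34.4 kcal/mol, against 35.4 kcal/mol computed: 1.0 kcal/mol apart, outside the margin.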